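`[O:5]=[CH2:6].O[CH2:8][CH:1](O)[OH:7]`

I trace the ring of six reacting atoms: C6, C8, C1, O7, H7, O5, and back to C6. The two reactants are `[O:5]=[CH2:6]` and `O[CH2:8][CH:1](O)[OH:7]`. The products are `O[CH:1]=[O:7]` and `O[CH2:8][CH2:6][OH:5]`.

I list the changes. C6-C8 forms. O5-H7 forms. C8-C1 breaks. H7-O7 breaks. Two bonds form and two break. In the drawn structures C1-O7 rises to a double bond. C6-O5 drops to a single bond.

Now the groups. C8 is a methylene carbon and carries a hydroxyl group. C1 carries one hydrogen and two hydroxyl groups, and O7 with H7 is one of them. C6 is the methylene carbon of the carbonyl reactant and O5 is its oxygen.

My questions are these. How long are the four changing bonds at the saddle point? How far has each come in bond order? Where does the saddle point stand between the two sides? How high is the barrier?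

The RGD1 data set reports no path followed from this saddle point at a DFT level; it assigned the saddle point to this reaction with a trained classifier. The saddle point and the energies are the set's: electronic energies at B3LYP-D3/TZVP in the gas phase, each side as the set optimised it, each molecule on its own. Ours, at B3LYP-D3(BJ)/def2-SVP on the set's geometries, are the bond orders (Wiberg, IAO basis) and the IAO charges.

I take the distances. The optimised saddle point has 2.27 Å for C6-C8 and 1.22 Å for O5-H7 and 2.15 Å for C8-C1 and 1.18 Å for H7-O7 at the transition state.

I turn to the shares, the carbon-carbon pair to begin with. In bond order, C6-C8 has made 36% of its change in bond order, and C8-C1 has made 56% of its change in bond order. For the hydrogen, O5-H7 has made 47% of its change in bond order, and H7-O7 has made 48% of its change in bond order. As a mean, the four forming and breaking bonds have made 47% of their change in bond order on average.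

What of the two carbon-oxygen bonds? I find a bond order of 1.34 for C1-O7 and a bond order of 1.47 for C6-O5.

That brings me to the position, and by the computed bond orders the saddle point is central.

Now the energies. The calculation gives a barrier of 50.4 kcal/mol above the separate reactants. How do the two sides compare? I note a reaction energy that comes to -13.4 kcal/mol. For the way back the computed figure is a reverse barrier of 63.9 kcal/mol above the separate products.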